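What does the ring carry at the atoms that react? The reactant is `COC[C:8]1=[CH:5][CH2:3][N:4]=[N:7][C@H:2]1C`. C2 bears a methyl group and one hydrogen, and it is a stereocentre as drawn. C8, its ring neighbour, bears a methoxymethyl group, joined through a methylene carbon that carries the methoxy oxygen. C5 bears one hydrogen. C3 is a ring methylene with two hydrogens and no other group. N4 and N7 bear no substituent.

How are these atoms linked? The ring has six atoms, in the sequence C2, C8, C5, C3, N4, N7, and N7 closes it back to C2. It holds one carbon-carbon double bond, between C8 and C5, and one nitrogen-nitrogen double bond, between N4 and N7. Each nitrogen is attached to one saturated carbon: N4 to C3, and N7 to C2.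

What happens to this ring as drawn? The whole reaction is `COC[C:8]1=[CH:5][CH2:3][N:4]=[N:7][C@H:2]1C>>COC/[C:8]([CH:5]=[CH2:3])=[CH:2]/C.[N:4]#[N:7]`.

The step drawn here, read from left to right, is a retro-Diels-Alder loss of dinitrogen from a 3,6-dihydropyridazine to a diene.

Which bonds are lost, and which change their order? Two bonds break: C3-N4 and C2-N7. Each of them joins a ring carbon to a ring nitrogen, and their breaking opens the ring at both ends of the nitrogen pair. No bond forms between atoms that were unbonded in the reactant. In the carbon chain, C3-C5 rises to a double bond, C8-C2 rises to a double bond, and C5-C8 drops to a single bond. Between the nitrogens, N7-N4 rises to a triple bond.

What comes out of the step? The nitrogen pair leaves as dinitrogen, `N#N`. The four carbons C3, C5, C8 and C2 remain as a chain in the diene `[CH2:3]=[CH:5]/[C:8](=[CH:2]\C)COC`. C3 is now a methylene end. C5 keeps its one hydrogen, and C8 keeps the methoxymethyl group. C2, at the other end of the diene, keeps its methyl group and its hydrogen, and it is no longer a stereocentre.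

How do the two carbons that lose nitrogen compare as drawn? C3 bears only hydrogens, and its neighbour C5 bears one hydrogen. C2 bears the methyl group, and its neighbour C8 bears the methoxymethyl group. The two breaking bonds therefore stand in different surroundings on the ring.

A bond's progress is the share made of its change in Wiberg bond order from end to end of the path; the energies, electronic, in the gas phase, at B3LYP-D3(BJ)/def2-SVP, count from the minimum at the reactant end of the path.

The step has a barrier of 13.2 kcal/mol and a reaction energy of -29.7 kcal/mol.

The saddle point in numbers: C3-N4 1.91 Å (bond order 0.54) and C2-N7 1.82 Å (bond order 0.58).

On the mean the two breaking bonds have come 42% of their way at the saddle point; the 274 steps of its class computed alike show a median of 38%, eight of ten between 35% and 41%: this step lies at the upper edge of that span, within a point of its end.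

These steps split at their median reaction energy, -31.5 kcal/mol: the more downhill half has its saddle points at a median of 38%, the other half at 39%: within a point of each other: in this class the two halves do not part; this step is of the less downhill half.

From class to class: of the 87 classes computed alike, the third whose median reaction energies are the most downhill (-107.9 kcal/mol to -31.5 kcal/mol) has its classes' saddle points at a median of 27%, the middle third 39%, the third at the uphill end (-9.5 kcal/mol to +39.7 kcal/mol) 51%; this step's class, at -31.5 kcal/mol, is of the first third; for related steps textbooks know this direction, the more downhill the earlier the saddle point, as the Hammond postulate.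

In this step's class the bonds have come within 3 points of the class's median in eight of ten or more of the steps: so much to allow for on a next step of the class.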